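`[H]/[N:1]=[CH:4]/CN[CH:7]([OH:2])[CH:6]=C`

Six atoms make up the ring in which the bonds change at the saddle point: N1, C4, C6, C7, O2 and H2. The reactant `[H]/[N:1]=[CH:4]/CN[CH:7]([OH:2])[CH:6]=C` holds an imine group, N1 doubly bonded to C4, at one end of a short chain. At the other end stands C7, which bears the hydroxyl group O2-H2, the chain nitrogen and the vinyl carbon C6. In the product `C=[CH:6][CH:4](CN[CH:7]=[O:2])[NH2:1]` the vinyl group stands on C4, N1 is an amino nitrogen, and C7 is the carbon of a formamide group. Reading one structure against the other gives the list of changes. C4-C6 forms and C7-C6 breaks, so the vinyl group passes from one carbon to the other. N1-H2 forms and O2-H2 breaks, so the hydroxyl hydrogen passes to the imine nitrogen. C7-O2 rises to a double bond, and C4-N1 drops to a single bond. Two bonds form, two bonds break, and all of this takes place in the same step.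

The saddle point and the minima on both sides of it were optimised at B3LYP-D3(BJ)/def2-SVP, and every other level is a single point on those structures. How high is the barrier of this step? How does the product end of the path stand against the reactant end? What do the other levels give for these two quantities? A convention comes ahead of the energies: unless something else is named, an energy here is an electronic energy at B3LYP-D3(BJ)/def2-SVP in the gas phase, and a barrier is counted from the minimum at the reactant end of the path. At the level of the optimisation the step has a barrier in electronic energy above the minimum at the reactant end of the path at B3LYP-D3(BJ)/def2-SVP in the gas phase that comes to 43.5 kcal/mol. The two ends of the path are separated by a -27.7 kcal/mol reaction energy in electronic energy between the minima at the two ends of the path at B3LYP-D3(BJ)/def2-SVP in the gas phase. The next level yields a barrier in electronic energy above the minimum at the reactant end of the path at M06-2X/def2-TZVP//B3LYP-D3(BJ)/def2-SVP in the gas phase that comes to 49.5 kcal/mol. As for the shift, set against B3LYP-D3(BJ)/def2-SVP, M06-2X/def2-TZVP//B3LYP-D3(BJ)/def2-SVP raises the barrier, counted from the minimum at the reactant end of the path, by 6.0 kcal/mol, both in electronic energy in the gas phase. For the two ends of the path it returns a -26.6 kcal/mol reaction energy in electronic energy between the minima at the two ends of the path at M06-2X/def2-TZVP//B3LYP-D3(BJ)/def2-SVP in the gas phase. The third level assigns the step a barrier in electronic energy above the minimum at the reactant end of the path at ωB97M-V/def2-TZVP//B3LYP-D3(BJ)/def2-SVP in the gas phase that comes to 49.2 kcal/mol. Set against B3LYP-D3(BJ)/def2-SVP, ωB97M-V/def2-TZVP//B3LYP-D3(BJ)/def2-SVP raises the barrier, counted from the minimum at the reactant end of the path, by 5.6 kcal/mol, both in electronic energy in the gas phase. Its single points on the two minima leave a -27.5 kcal/mol reaction energy in electronic energy between the minima at the two ends of the path at ωB97M-V/def2-TZVP//B3LYP-D3(BJ)/def2-SVP in the gas phase.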